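`[CH:4]#[N+:8][S-:9].C[C:5](C)=[CH:3]c1ncco1>>C[C:5]1(C)[CH:4]=[N:8][S:9][C@@H:3]1c1ncco1`

`[CH:4]#[N+:8][S-:9].C[C:5](C)=[CH:3]CC#N>>C[C:5]1(C)[CH:4]=[N:8][S:9][C@@H:3]1CC#N`

One class holds both reactions shown: taken from left to right as drawn, either one is a 1,3-dipolar cycloaddition of a nitrile sulfide to an alkene.

The left-hand sides of the oxazol-2-yl member and the cyanomethyl member hold the same nitrile sulfide, a chain of the atoms C4, N8 and S9 with a triple bond between C4 and N8. Beside it stands an alkene whose C5 bears two methyl groups and whose C3 bears one hydrogen and the varied group. The right-hand side of each reaction is a single molecule with a five-membered ring of three carbons, one nitrogen and one sulfur. Two bonds are new on the right-hand side of both members: C4-C5 and S9-C3. The ring they close runs C3, C5, C4, N8, S9 and back to C3. The C5-C3 double bond drops to a single bond, and the C4-N8 triple bond stands as a double bond on the right-hand side. The group that differs is an oxazole ring, joined through its carbon between oxygen and nitrogen, in the oxazol-2-yl member, and a methylene carbon bearing a cyano group in the cyanomethyl member. On both sides it sits directly on C3, an atom whose bonds change, and on the right-hand side it is a substituent on the ring.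

Two reaction energies within 1.0 kcal/mol of each other are too close to call; otherwise the more negative one is named as the lower; only the level changes; the reaction energies stay electronic and in the gas phase; the four numbers rest on the structures optimised at B3LYP-D3(BJ)/def2-SVP; both reaction energies are defined alike: the difference between the separate, relaxed molecules of the two sides, with the left-hand side subtracted.

The reaction energies at B3LYP/def2-SVP are -29.6 kcal/mol (the oxazol-2-yl member) and -35.0 kcal/mol (the cyanomethyl member): a difference of 5.4 kcal/mol, and the cyanomethyl member lies lower.

At B3LYP-D3(BJ)/def2-SVP the oxazol-2-yl member shows a reaction energy of -38.7 kcal/mol, the cyanomethyl member one of -44.7 kcal/mol: the cyanomethyl member is lower in reaction energy by 6.0 kcal/mol.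

On paper, the cyanomethyl member's reaction forwards and the oxazol-2-yl member's backwards add up to an exchange, whose energy is the cyanomethyl member's reaction energy less the oxazol-2-yl member's.

As the level changes, the oxazol-2-yl member's reaction energy shifts by -9.1 kcal/mol, the cyanomethyl member's by -9.7 kcal/mol; the difference between the two changes by 0.6 kcal/mol, from -5.4 kcal/mol to -6.0 kcal/mol.

The count for this class covers 1,131 pairs built from 621 reactions: a pair's difference changes by a median of 0.9 kcal/mol, against 10.1 kcal/mol for a reaction energy alone, both as sizes; in eight pairs out of ten the change is 1.9 kcal/mol or less; of 879 pairs with a lower member at B3LYP/def2-SVP, that member is still the lower at B3LYP-D3(BJ)/def2-SVP in 792, the other one in 6, and the call is too close in 81; that count includes this pair.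

In the case of one more pair from this class, the difference at B3LYP-D3(BJ)/def2-SVP can be put equal to the one at B3LYP/def2-SVP, a rule that is off by 1.9 kcal/mol or less eight times out of ten; the lower member stays the lower in 792 of 879 pairs that can be ranked; one reaction energy alone shifts by 10.1 kcal/mol in the median, at least double the 0.9 kcal/mol of a difference; what is measured is the change of level, not the error of either level.

For this pair the rule is off by 0.6 kcal/mol, a miss within the 1.9 kcal/mol that covers eight pairs in ten; at B3LYP/def2-SVP as at B3LYP-D3(BJ)/def2-SVP, the lower reaction energy belongs to the cyanomethyl member.

How often such an estimate holds was counted on some computed cases of the class; for further cases it may hold less often.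

On the same geometries the more reliable ωB97M-V/def2-TZVP gives reaction energies of -48.2 kcal/mol for the oxazol-2-yl member and -52.1 kcal/mol for the cyanomethyl member.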